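Start with what is drawn on the board: `Clc1cccc([N:5]=[N+:9]=[N-:2])c1` and `FC(F)(F)OC[C:4]#[CH:1]`. You have a chain of three nitrogens in the azide. N5 carries the chlorophenyl ring, with its chlorine meta to that nitrogen, N9 stands in the middle, and N2 is the bare end. In the alkyne, C1 carries only a hydrogen, and C4 carries the methylene that bears the trifluoromethoxy group. What has to happen? Each end of the nitrogen chain must bond to one end of the triple bond, and both products hold a five-membered ring. How many ways can you do that? Two. Call the one the substituted carbon at terminal nitrogen path, and you draw `Clc1cccc([N:5]=[N+:9]=[N-:2])c1.FC(F)(F)OC[C:4]#[CH:1]>>FC(F)(F)OC[c:4]1[n:2][n:9][n:5](-c2cccc(Cl)c2)[cH:1]1`: N5-C1 forms, N2-C4 forms, and you reach `FC(F)(F)OCc1cn(-c2cccc(Cl)c2)nn1`. The other, the substituted carbon at substituted nitrogen path, is `Clc1cccc([N:5]=[N+:9]=[N-:2])c1.FC(F)(F)OC[C:4]#[CH:1]>>FC(F)(F)OC[c:4]1[n:5](-c2cccc(Cl)c2)[n:9][n:2][cH:1]1`: N5-C4 forms, N2-C1 forms, and you reach `FC(F)(F)OCc1cnnn1-c1cccc(Cl)c1`.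

Which would you pick from the structures alone? The forecaster reasoned that the meta chlorine would pull electron density from the ring. It reasoned that the trifluoromethoxy group would lower the empty orbital of the alkyne and concentrate that orbital on C1. The forecaster expected the largest lobe of the filled azide orbital to sit on N5. That lobe should meet the lobe on C1 in the dominant orbital interaction. The forecaster argued that the chlorophenyl ring on N5 and the arm on C4 would be forced toward each other on the other path. It thought that the aryl ring would have to twist out of conjugation to make room. Both arguments should point one way, and the forecaster expected that the substituted carbon at terminal nitrogen path would have the lower barrier.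

The setting, unless another is named: electronic energy, ωB97M-V/def2-TZVP//B3LYP-D3(BJ)/def2-SVP, the gas phase, with a barrier measured from the separated molecules. On the barriers themselves: the blind forecast that the substituted carbon at terminal nitrogen path would have the lower barrier does not hold: the barrier in electronic energy above the separated molecules at ωB97M-V/def2-TZVP//B3LYP-D3(BJ)/def2-SVP in the gas phase on the substituted carbon at terminal nitrogen path, 18.0 kcal/mol, and that on the substituted carbon at substituted nitrogen path, 18.1 kcal/mol, are about the same. How wide is that gap? The barrier in electronic energy above the separated molecules at ωB97M-V/def2-TZVP//B3LYP-D3(BJ)/def2-SVP in the gas phase of the substituted carbon at substituted nitrogen path and that of the substituted carbon at terminal nitrogen path lie 0.1 kcal/mol apart, which counts as about the same. Which path, then? The substituted carbon at terminal nitrogen path and the substituted carbon at substituted nitrogen path lie too close to name a winner.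

Now look inside the two transition states. Bond orders are Wiberg bond orders in the IAO basis and charges are IAO charges, at B3LYP-D3(BJ)/def2-SVP. How far have the new bonds come? N5-C1 stands at 22% of its change in bond order at the transition state of the substituted carbon at terminal nitrogen path, and N2-C4 stands at 22% of its change in bond order. Put the two side by side: at the transition state of the substituted carbon at terminal nitrogen path, N5-C1 and N2-C4 are about equally far along. On the other path, N5-C4 stands at 20% of its change in bond order at the transition state of the substituted carbon at substituted nitrogen path, and N2-C1 stands at 26% of its change in bond order. And where do these saddle points stand on their paths? The transition state is early in both paths.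

What about the charges? Compare the same atom across the two transition states, beginning with the nitrogen that carries the ring: the charge on N5 at the transition state of the substituted carbon at terminal nitrogen path, -0.16 e, is more positive than that at the transition state of the substituted carbon at substituted nitrogen path, -0.19 e. At the bare end of the chain, the charge on N2 at the transition state of the substituted carbon at terminal nitrogen path, -0.15 e, and that at the transition state of the substituted carbon at substituted nitrogen path, -0.13 e, are about the same. Then go to the alkyne end. The path joining N5 to C1 shows C1 with a charge of -0.16 e at the transition state of the substituted carbon at terminal nitrogen path and C4 with a charge of -0.06 e. The path joining N5 to C4 shows C1 with a charge of -0.19 e at the transition state of the substituted carbon at substituted nitrogen path and C4 with a charge of -0.04 e.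

What of the two products? The reaction energy in electronic energy between the separate, relaxed molecules of the two sides at ωB97M-V/def2-TZVP//B3LYP-D3(BJ)/def2-SVP in the gas phase on the substituted carbon at terminal nitrogen path, -73.7 kcal/mol, and that on the substituted carbon at substituted nitrogen path, -73.4 kcal/mol, are about the same. And the barriers at the level that gave the geometries? The barrier in electronic energy above the separated molecules at B3LYP-D3(BJ)/def2-SVP in the gas phase on the substituted carbon at terminal nitrogen path, 12.3 kcal/mol, and that on the substituted carbon at substituted nitrogen path, 11.5 kcal/mol, are about the same.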